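Begin at the reactant end of the path, before any bond has started to change, and put the whole step on the board: `C[N-:2][N+:9]#[C:3]C(F)(F)F.C/[CH:8]=[CH:6]/C=O>>C[N:2]1[N:9]=[C:3](C(F)(F)F)[C@@H:8](C)[C@@H:6]1C=O`. The step drawn here, read from left to right, is a 1,3-dipolar cycloaddition of a nitrile imine to an alkene.

What do you have on the left? Two separate molecules. The nitrile imine is `C[N-:2][N+:9]#[C:3]C(F)(F)F`, a chain of three heavy atoms, N2, N9 and C3. Look at its formal charges: N2 bears the negative charge and N9 the positive one. N9 is joined to C3 by a triple bond, as drawn.

Which groups sit on those atoms? N2 carries a methyl group. C3 carries a trifluoromethyl group. N9, the middle atom, carries no substituent at all.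

Now the alkene, `C/[CH:8]=[CH:6]/C=O`. Its double bond runs between C8 and C6. Each of these two carbons holds one hydrogen and one further group: C8 carries a methyl group, and C6 carries an aldehyde group. So the carbonyl sits directly next to one reacting carbon, and the methyl group sits on the other.

Where do the new bonds go? Two bonds form, and each one joins an end of the nitrile imine to a carbon of the alkene. C3-C8 forms, linking the carbon with the trifluoromethyl group to the carbon with the methyl group. N2-C6 forms, linking the nitrogen with the methyl group to the carbon with the aldehyde group. C8-C6 drops to a single bond.

What stands at the right-hand end of the path? The product is `C[C@@H:8]1[C:3](C(F)(F)F)=[N:9][N:2](C)[C@H:6]1C=O`, and it holds a five-membered ring. Walk round that ring and you meet N2, N9, C3, C8 and C6, in that order, and back to N2. N9 is now joined to C3 by a double bond. All four groups are still in their places: the methyl group on N2, the trifluoromethyl group on C3, the methyl group on C8 and the aldehyde group on C6. Each of C8 and C6 still holds its hydrogen.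

How far a bond has come means the share that it has made of its change in Wiberg bond order between the path's two ends; energies are electronic, at B3LYP-D3(BJ)/def2-SVP, in the gas phase, counted from the complex of the two partners. The step has a barrier of 7.3 kcal/mol and a reaction energy of -56.5 kcal/mol. At the saddle point C3-C8 measures 2.29 Å (bond order 0.26) and N2-C6 measures 2.52 Å (bond order 0.15). 21%: so far, on the mean, the two forming bonds have come at the saddle point; over 273 steps of the class, computed alike, the median is 23%, and the middle eight tenths run from 19% to 26%: this step lies inside that span. Cut in two at their median reaction energy, -56.0 kcal/mol, these steps part so: the more downhill half has its saddle points at a median of 22%, the other half at 25%: in this class the bonds have come less far at the saddle points of the more downhill steps; this step is of the more downhill half. From class to class: of the 87 classes computed alike, the third whose median reaction energies are the most downhill (-107.9 kcal/mol to -31.5 kcal/mol) has its classes' saddle points at a median of 27%, the middle third 39%, the third at the uphill end (-9.5 kcal/mol to +39.7 kcal/mol) 51%; this step's class, at -56.0 kcal/mol, is of the first third; for related steps textbooks know this direction, the more downhill the earlier the saddle point, as the Hammond postulate. In this step's class the bonds have come within 4 points of the class's median in eight of ten or more of the steps: so much to allow for on a next step of the class; less far the more downhill that next step is.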